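Which bonds have to be made and broken in `C/[N:9]=[CH:1]\N.N/[N:6]=[CH:5]/N>>C[N:9]1[CH:1](N)[N:6](N)[CH:5]1N`? Steps of two public data sets, computed anew, with the same pattern of forming, breaking and order-changing bonds between the same elements make up its class.

Read the labels and you have the answer. Two bonds form, C1-N6 and N9-C5. Does anything break outright? Nothing does. C1-N9 drops to a single bond, and C5-N6 drops to a single bond.

What are you looking at on each side? Take `C/[N:9]=[CH:1]\N`. Its carbon-nitrogen double bond runs between C1 and N9. C1 carries one hydrogen and an amino group, and N9 carries a methyl group. Now take `N/[N:6]=[CH:5]/N`. Here the double bond runs between C5 and N6. C5 also carries one hydrogen and an amino group, while N6 carries an amino group of its own.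

How do the two molecules meet? Each carbon goes to the nitrogen of the other molecule: C1 to N6, and C5 to N9. Neither carbon bonds to the other carbon, and neither of these nitrogens bonds to the other nitrogen. At the saddle point the reacting atoms form a ring of four atoms. C1, N9, C5 and N6 are those four, two carbons and two nitrogens.

And what do you get at the end? The product, `C[N:9]1[CH:1](N)[N:6](N)[CH:5]1N`, has one new ring of four atoms, with nitrogen and carbon alternating around it. Each ring carbon, C1 and C5, now bears two ring nitrogens, a hydrogen and its amino group; N9 keeps its methyl group, and N6 keeps its amino group. Every hydrogen stays on the atom that brought it.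

Counted from the separated molecules: electronic energies, gas phase, geometries from B3LYP-D3(BJ)/def2-SVP throughout. This step's barrier is 45.0 kcal/mol at M06-2X/def2-TZVP and 43.6 kcal/mol at ωB97M-V/def2-TZVP: it moves by -1.4 kcal/mol. Eight of ten of the 31 steps of its class computed alike show a move between -1.6 kcal/mol and -0.9 kcal/mol, with a median of -1.2 kcal/mol: this step lies inside that span. What to allow for on a next step of this class computed alike: 0.4 kcal/mol around the barrier at M06-2X/def2-TZVP with the class's median added, as in eight of ten or more of these steps. On this step itself 45.0 kcal/mol with the median added gives 43.8 kcal/mol, 0.2 kcal/mol from the 43.6 kcal/mol at ωB97M-V/def2-TZVP: within that allowance; taken as it is, the barrier at M06-2X/def2-TZVP misses that at ωB97M-V/def2-TZVP by 1.4 kcal/mol; this step is itself among the 31 steps counted.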